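The drawn structures define the case: `CC1(C=C(c2cc(-c3ccccc3OC)ccc2N1)[C@H](OCC=C)C[CH:6]=[CH2:1])C.C1CCC(CC1)[C:8]#[N+:9][O-:3]>>O(c1ccccc1-c1ccc2c(C([C@@H](C[C@@H:6]3[O:3][N:9]=[C:8](C4CCCCC4)[CH2:1]3)OCC=C)=CC(C)(C)N2)c1)C`. This is a cycloaddition of a nitrile oxide to a terminal alkene. In the substrate, C1 is the terminal carbon of the reacting alkene and C6 is the carbon that carries the chain. The same molecule also bears an allyl ether and a methoxyphenyl group, and both appear unchanged in the product as drawn. The cyclohexyl nitrile oxide carries its ring on C8, with N9 between C8 and O3. Two bonds form, C1-C8 and C6-O3, while C6-C1 drops to a single bond and C8-N9 drops from a triple to a double bond. The product carries a new five-membered ring.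

The forecaster had the drawings, the changing bonds, the method and the questions, but no number. The forecaster expected both new bonds to grow in one step but unevenly. It reasoned that C1-C8 would be the tighter contact at the transition state, given an unhindered terminal methylene and a large orbital coefficient on the nitrile oxide carbon. It expected C6-O3 to be the longer of the two, since O3 would have to approach the substituted carbon C6. The forecaster judged the alkene to be unactivated and its alkyl substituent a weak donor. It judged that the ether oxygen and the dihydroquinoline would exert little electronic effect on the reacting atoms. It argued that the large substrate and the dipolar partner could be bound to each other beforehand, and that part of this binding would be lost at the transition state. It reasoned that this loss would add to the barrier.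

The neural network potential OrbMol v2 gave both energies and geometries. The potential was trained to match ωB97M-V with def2-TZVPD. Geometries and energies both carry a correction from a small network trained on similar steps at the potential's target DFT level. For all that comes next, the measure is gas-phase electronic energy, from the partners' complex. For the step as drawn, the calculation reports a reaction energy that comes to -41.0 kcal/mol between the minima at either end. This step has a barrier that comes to 17.9 kcal/mol. The blind forecast of 15.0 kcal/mol for the barrier proved 2.9 kcal/mol too low. A single arrangement and conformer of the partners was followed, and a lower one may exist.

Now the bonds themselves. In what comes next, GFN2-xTB provided both the charges and the Wiberg bond orders. The optimised saddle point carries a C1-C8 bond order of 0.28 in the transition structure and a C6-O3 bond order of 0.19. The bonds drawn in the two partners appear there as a C6-C1 bond order of 1.68, a C8-N9 bond order of 2.11 and an N9-O3 bond order of 1.34. The product side has C1-C8 of length 1.51 Å at the end of the path and a C6-O3 distance of 1.45 Å at the product end of the path. The carbon-carbon contact in the computed transition state is a C1-C8 distance of 2.14 Å in the transition state. The guess of 2.22 Å for C1-C8 proved 0.08 Å too long. The carbon-oxygen contact in that structure is a C6-O3 distance of 2.32 Å at the saddle point. The guess of 2.40 Å for C6-O3 ended up 0.08 Å too long.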